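Notes on one step, for later use. The forecaster could see the structures, the bonds that change, the level, the medium and what was asked, and the numbers of the calculation stayed hidden from it. The step is drawn as `C/[CH:8]=[CH:6]\Br.C[C:7](=[O:10])[O:4][OH:3]>>C[C@H:8]1[C@@H:6](Br)[O:3]1.C[C:7]([OH:10])=[O:4]`. The step drawn here, read from left to right, is an epoxidation of an alkene by a peracid (the Prilezhaev reaction). Partner A is `C/[CH:8]=[CH:6]\Br`, which bears C6 and C8, and partner B is `C[C:7](=[O:10])[O:4][OH:3]`, which bears O3, O4, C7, H3 and O10.

Reading the drawing first. In partner A, C8 and C6 share the double bond, C8 carries a methyl group and C6 carries the bromine. In partner B, C7 carries a methyl group, is double-bonded to O10 and single-bonded to O4, and O4 is bound to O3, which holds H3. The first product on the right is a three-membered ring with a methyl group and a bromine on its two carbons. C8-O3 and C6-O3 form, O3-O4 breaks, O3-H3 breaks and H3-O10 forms. On the drawing, C8-C6 drops to a single bond, O4-C7 rises to a double bond and C7-O10 drops to a single bond.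

Now the forecast. The forecaster reasoned that the methyl group on C8 should help a little. It reasoned that the bromine on C6 should make the double bond a poorer nucleophile. The forecaster assumed an electronic barrier for a deactivated double bond. It argued that bringing two molecules into a tight cyclic arrangement should add an entropy cost on top, and that the sum would be its figure for the barrier in free energy. The forecaster expected O3-O4 to be stretched from its normal length at the transition state. The forecaster reasoned that H3 should still be essentially bonded to O3 and that the proton transfer would lag. It guessed one length for O3-O4 and one for H3-O10. The forecaster judged that the peroxide breaking would be advanced by then, while the proton transfer and the carbon-oxygen bond formation would be only partway. It concluded that the transition state would be central.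

Now the calculation. Here the level is ωB97M-V/def2-TZVP//B3LYP-D3(BJ)/def2-SVP in the gas phase, energies are told in free energy (low modes after Grimme, 1 M) and a barrier is measured from the separated molecules, save where something else is named. Which pair of frontier orbitals lies closer? Partner A brings the HOMO of partner A at -6.7 eV at B3LYP-D3(BJ)/def2-SVP and the LUMO of partner A at 0.0 eV at B3LYP-D3(BJ)/def2-SVP. Partner B brings the HOMO of partner B at -7.8 eV at B3LYP-D3(BJ)/def2-SVP and the LUMO of partner B at -0.4 eV at B3LYP-D3(BJ)/def2-SVP. Across the two partners, the gap from the HOMO of partner B to the LUMO of partner A at B3LYP-D3(BJ)/def2-SVP, 7.8 eV, is larger than the gap from the HOMO of partner A to the LUMO of partner B at B3LYP-D3(BJ)/def2-SVP, 6.3 eV.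

What does each partner pay to reach its saddle-point shape, and what comes back once they meet? The 3.0 kcal/mol of electronic energy to distort partner A, the 29.5 kcal/mol of electronic energy to distort partner B and the electronic interaction energy of -17.5 kcal/mol between them add up to the barrier of 15.0 kcal/mol in electronic energy above the separated molecules at B3LYP-D3(BJ)/def2-SVP in the gas phase.

Next, the barrier as free energy, level by level. On the geometries optimised at B3LYP-D3(BJ)/def2-SVP, the saddle point's and those of the minima on both sides, the barrier in free energy (low modes after Grimme, 1 M) above the separated molecules in the gas phase comes to 25.2 kcal/mol at B3LYP-D3(BJ)/def2-SVP, 24.1 kcal/mol at B3LYP-D3(BJ)/6-31G(d), 26.9 kcal/mol at B3LYP-D3(BJ)/def2-TZVP, 36.0 kcal/mol at ωB97X-D/def2-SVP and 37.8 kcal/mol at ωB97M-V/def2-TZVP. The blind forecast of 30.0 kcal/mol for the barrier in free energy (low modes after Grimme, 1 M) above the separated molecules at ωB97M-V/def2-TZVP//B3LYP-D3(BJ)/def2-SVP in the gas phase proved 7.8 kcal/mol too low. For the two sides of the drawing as a whole, the calculation arrives at a -48.5 kcal/mol reaction energy in free energy (low modes after Grimme, 1 M) between the separate, relaxed molecules of the two sides at ωB97M-V/def2-TZVP//B3LYP-D3(BJ)/def2-SVP in the gas phase.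

Now the saddle point itself, which has a single imaginary frequency of 476i cm-1. What moves in that mode? C8-O3 makes up 43% of the stretching of the several forming and breaking bonds in the imaginary mode, and O3-O4 makes up 31% of the stretching of the several forming and breaking bonds in the imaginary mode. The two bonds at H3 have a small part in it: H3-O10 makes up 3% of the stretching of the several forming and breaking bonds in the imaginary mode, and O3-H3 makes up 1% of the stretching of the several forming and breaking bonds in the imaginary mode.

The peroxide link comes next, and the optimised structures show O3-O4 at 1.43 Å at the reactant end of the path and then O3-O4 at 1.87 Å at the transition state. The forecast of 1.88 Å for O3-O4 proved 0.01 Å too long, which counts as a hit. Around H3, the saddle point has O3-H3 at 1.02 Å and H3-O10 at 1.60 Å. The forecast of 1.65 Å for H3-O10 proved 0.05 Å too long, which counts as a hit. As for the two bonds to the carbons, C8-O3 at the transition state, 1.90 Å, is shorter than C6-O3, 2.21 Å. The finished ring has C8-O3 at 1.45 Å at the product end of the path and C6-O3 at 1.39 Å.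

Then the electronic side of the same structure. Bond orders are Wiberg bond orders in the IAO basis and charges are IAO charges, at B3LYP-D3(BJ)/def2-SVP. The ring bonds stand at a bond order of 0.40 for C8-O3 at the transition state and a bond order of 0.26 for C6-O3, and the peroxide link has a bond order of 0.48 for O3-O4. On the oxygen that the peroxide link leaves behind, the charges read -0.16 e on O4 at the reactant end of the path and -0.35 e on O4 at the transition state. On the carbon bearing the methyl group, they read -0.11 e on C8 at the reactant end of the path and 0.00 e on C8 at the transition state.

How many stages are there, and how far has each bond come at the saddle point? Along the reaction coordinate, the path has a single stage. O3-O4 has made 51% of its change in bond order at the transition state, and C8-O3 has made 45% of its change in bond order. C6-O3 has made 27% of its change in bond order, and H3-O10 has made 12% of its change in bond order. O3-H3 has made 12% of its change in bond order. The several forming and breaking bonds have made 29% of their change in bond order on average. Beside these values stands a synchronicity of 0.68 at the transition state. The blind forecast that the transition state would be central does not hold: this is an early transition state.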